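`[CH:9]#[N+:7][O-:8].CC(C)N(C)[C:6]#[N:5]`

Ring to keep an eye on: five atoms, C9, N7, O8, C6 and N5, brought together in this reaction: `[CH:9]#[N+:7][O-:8].CC(C)N(C)[C:6]#[N:5]>>CC(C)N(C)[c:6]1[o:8][n:7][cH:9][n:5]1`. The molecule on the left is a bare three-atom chain. C9 carries one hydrogen and a triple bond to N7, N7 has a positive formal charge, and O8 on its other side has a negative one. The partner is a cyano group on an amine nitrogen: C6 is triple-bonded to N5, and C6 is also tied to that nitrogen, which carries one methyl group and one isopropyl group. N5 is the bare end of the cyano group. The two ends of the chain meet the two ends of the cyano group: C9-N5 forms on one side and O8-C6 on the other, closing the ring, while C9-N7 drops to a double bond and N5-C6 drops to a double bond. New in the product: a neutral ring, with C9 bearing its hydrogen between N5 and N7, and C6 bearing the amine nitrogen between N5 and O8.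

As drawn, this reaction is a 1,3-dipolar cycloaddition of a nitrile oxide to a nitrile; a card (a summary in numbers, counted over reactions of one class) of that class is counted over 33 such reactions that we have computed ourselves; these reactions all pair a nitrile oxide with a nitrile whose cyano group stands on a saturated carbon or an aromatic ring, a cyanoformate ester, a carbamoyl cyanide, a sulfonyl cyanide, or an N,N-disubstituted cyanamide; their size: 8 to 11 non-hydrogen atoms in all. A barrier counts from the separated molecules; all energies are electronic, at ωB97M-V/def2-TZVP//B3LYP-D3(BJ)/def2-SVP in the gas phase. Eight of ten barriers of the card lie between 8.6 kcal/mol and 14.1 kcal/mol; the median is 10.7 kcal/mol. On its own members, one left out at a time, the card's estimate errs by 1.8 kcal/mol on the mean and stays within two kcal/mol for 61% of them. This reaction's own estimate, made without it, is 10.7 kcal/mol. Computed, this reaction's barrier comes to 14.8 kcal/mol. This barrier lies over the upper end of the span in which eight of ten of the card's barriers lie. By 4.1 kcal/mol the estimate is too low: a miss larger than the card's mean error, 1.8 kcal/mol. At the saddle point, C9-N5: between 1.97 Å and 2.09 Å in eight of ten of the card's reactions, 2.03 Å by the card's estimate, 1.99 Å in the calculation; O8-C6: between 2.19 Å and 2.51 Å in eight of ten of the card's reactions, 2.27 Å by the card's estimate, 2.52 Å in the calculation.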